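`Cc1ccc[n:8]c1.C[C:1](=[O:9])[O:2][OH:7]`

Which of the bonds N8-O7, H7-O9, O7-H7 and O7-O2 have to be made and which broken in `Cc1ccc[n:8]c1.C[C:1](=[O:9])[O:2][OH:7]>>Cc1ccc[n+:8]([O-:7])c1.C[C:1]([OH:9])=[O:2]`, and what barrier does this step have?

As drawn, from left to right, this step is an oxidation of a pyridine at nitrogen to its N-oxide by a peracid.

N8-O7 and H7-O9 form; O7-H7 and O7-O2 break. The nitrogen partner is a pyridine, a six-membered ring of five carbons and N8, and one ring carbon separates N8 from the ring carbon that bears a methyl group. N8 is neutral, has its two ring neighbours and bears no substituent. The other reactant is peracetic acid: C1 carries a methyl group, a double bond to O9 and a single bond to O2, O2 is singly bonded to O7, and O7 bears H7. O7 passes from O2 to N8 and ends bonded to N8 alone, with a formal negative charge on O7 and a formal positive charge on N8. H7 passes from O7 to O9. At C1, O2-C1 rises to a double bond and C1-O9 drops to a single bond. The second product is acetic acid, with O2 as its carbonyl oxygen and O9 as its hydroxyl oxygen.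

No structure was relaxed in a solvent model: each such model acts on the gas-phase geometries as they are; all barriers rest on electronic energies from B3LYP-D3(BJ)/def2-SVP; every barrier is taken from the separated molecules. From the gas phase to a conductor-like polarizable continuum model of acetonitrile this step's barrier goes from 11.7 kcal/mol to 6.7 kcal/mol, a shift of -5.0 kcal/mol with the change of medium. Among the steps counted for the class, 56 in all, the median of the shifts is -4.6 kcal/mol, and -5.3 kcal/mol to -3.6 kcal/mol is the span of eight in ten; this step belongs to those counted and lies within that span. For a further step that belongs to this class, the class's rule gives that step's barrier in the conductor-like model of acetonitrile as the one in the gas phase less 4.6 kcal/mol, the margin being 1.0 kcal/mol, the span's greatest distance from the median; the margin is on the shift alone, not on how true the continuum model is. Taking this step as the case, 11.7 kcal/mol less 4.6 kcal/mol is 7.1 kcal/mol, beside 6.7 kcal/mol computed in the conductor-like model of acetonitrile, a distance of 0.4 kcal/mol, inside the margin; with nothing taken off the gap would be 5.0 kcal/mol.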